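`N1(CCc2cc([C@H]3[C@@H]([N:2](CCC4CCNCC4)CCC[CH2:5][Br:3])C3)ccc12)S(c1ccccc1)(=O)=O`

Class, look at this step with me and keep your eyes on N2: `N1(CCc2cc([C@H]3[C@@H]([N:2](CCC4CCNCC4)CCC[CH2:5][Br:3])C3)ccc12)S(c1ccccc1)(=O)=O>>c1c2c(N(S(=O)(=O)c3ccccc3)CC2)ccc1[C@H]1[C@H](C1)[N+:2]1([CH2:5]CCC1)CCC1CCNCC1.[Br-:3]`. The forecaster reasoned at once that the lone pair of N2 would attack C5 from the back and push out bromide. Read left to right, the step is a cyclisation in which an amine drives out bromide from its own chain. What can you read off the drawing? N2-C5 forms and C5-Br3 breaks. In the product a five-membered ring holds a positively charged nitrogen, and bromide stands apart as an anion.

What would that charge mean for the transition state? The forecaster reasoned that two neutral centres would become a cation and an anion, and that only their mutual attraction would pay for that separation. It expected a late transition state, with C5-Br3 strongly stretched and N2-C5 only moderately longer than its final length.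

And the barrier? The forecaster thought the tether should help, since no second molecule would have to be brought in. It judged that closing a five-membered ring would force a bent approach, and that this should cost something. The forecaster reasoned that the cyclopropyl group on N2 would slightly weaken its nucleophilicity, while the alkyl groups should make it a better donor than simple amines. The forecaster assumed that bromide would be a good leaving group.

Now you can turn to the calculation. OrbMol v2 (a neural network potential) gave the energies and coordinates. Throughout, the zero is the reactant-side minimum, in gas-phase free energy (low modes after Grimme, 298 K, 1 atm), save where noted.

How high is the climb? The calculation arrives at a barrier that comes to 23.8 kcal/mol. The blind forecast of 25.0 kcal/mol for the barrier proved 1.2 kcal/mol too high. Over the whole step you get a -0.5 kcal/mol reaction energy between the two end minima, with the products together as an ion pair. The barrier belongs to one initial conformer.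

How far have the two bonds changed at the saddle point? GFN2-xTB yielded the bond orders, of Wiberg's kind. The computed structure shows a bond order of 0.31 for N2-C5 at the transition state and a bond order of 0.55 for C5-Br3. These bond orders put the transition state earlier than the forecaster expected.

Next, the distances, and take the bromine side. Here you find C5-Br3 of length 1.95 Å at the reactant end of the path, against C5-Br3 measuring 2.49 Å at the saddle point. The forecast of 2.65 Å for C5-Br3 came out 0.16 Å too long.

What about the nitrogen side? Here you find N2-C5 of length 1.53 Å at the path's end, against N2-C5 measuring 2.06 Å at the saddle. The guess of 2.02 Å for N2-C5 turned out 0.04 Å too short. The potential was trained to match ωB97M-V in def2-TZVPD.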